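Student: When these two molecules join into a ring, where along the way does the transition state sit, and what are the two new bonds doing there?

Tutor: Let us begin at the reactant end, with the two molecules still whole. One is `CC(=O)[N-:9][N+:8](C)=[CH2:3]`. Read it from the middle: N8 carries a formal positive charge, a methyl group and a double bond to the methylene carbon C3. Its neighbour N9 carries the formal negative charge and is also bonded to the acetyl group. The other molecule is `Cl[C:5]#[CH:6]`, an alkyne with chlorine on C5 and a hydrogen on C6. The product is `CC(=O)[N:9]1[N:8](C)[CH2:3][C:5](Cl)=[CH:6]1`, a five-membered ring.

Compare the drawings and the list of changes writes itself. C3-C5 forms. N9-C6 forms as well, so the ring is closed through N9, N8, C3, C5 and C6. C3-N8 drops to a single bond, and the formal charges on the two nitrogens are gone in the product. C5-C6 is a triple bond in the alkyne and a double bond in the ring.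

That leaves your questions, and I will add two. Is there a resting place between the two bond formations? How high is the climb? The drawings are silent on all of this, and we have to walk the computed path.

Two conventions come ahead of the numbers. For the bonds, by bond order is meant the Wiberg bond order in the IAO basis. For the energies, unless something else is named, an energy here is an electronic energy at B3LYP-D3(BJ)/def2-SVP in the gas phase, and a barrier is counted from the complex of the two partners.

On the overall shape, the path has a single stage. As to your question of where, the transition state comes at 23% of the stretch of the path in which the bonds change, and judged by how far the bond changes have come, the transition state is early.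

Now look at the molecule at that place, with your eye on the two gaps that have to close, from C3 to C5 and from N9 to C6. In the calculation, 23% into the stretch of the path in which the bonds change, the electronic energy at B3LYP-D3(BJ)/def2-SVP in the gas phase stands at 11.9 kcal/mol above the complex of the two partners; C3-C5 is 2.22 Å long (bond order 0.31), N9-C6 is 2.42 Å long (0.21).

Move on past the top and keep watching the same two contacts, asking of each how long it is and what bond order it has. Further on, 51% into that stretch the energy stands at -8.5 kcal/mol; C3-C5 is 1.68 Å long (bond order 0.85), N9-C6 is 2.13 Å long (0.55).

For a marker on each new bond taken singly, the calculation finds that C3-C5 is half changed at 33% of the stretch of the path in which the bonds change, and that N9-C6 is half changed at 51% of that stretch.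

What remains is the height of the climb. The path itself has an 11.9 kcal/mol barrier in electronic energy above the complex of the two partners at B3LYP-D3(BJ)/def2-SVP in the gas phase. A second energy evaluation on the same geometries yields a 14.7 kcal/mol barrier in electronic energy above the complex of the two partners at ωB97M-V/def2-TZVP//B3LYP-D3(BJ)/def2-SVP in the gas phase.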